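`CC[C:7]#[N+:4][O-:1].COC(=O)[C:2](Cl)=[CH2:6]`

Start with what hangs on the reacting atoms. On one side an ethyl group sits on C7, and C7 is triple-bonded to N4, which carries a single-bonded O1. N4 is drawn with a formal plus charge and O1 with a formal minus charge. C7 has two neighbours, the ethyl group and N4. On the other side C2 holds a chlorine atom and a methyl ester group, attached through the ester's carbonyl carbon, and C2 is double-bonded to C6. C6 is a methylene end with two hydrogens and no other group. So C2 has no hydrogen at all, and both substituents share one carbon of the double bond.

The molecules, for my later self: `CC[C:7]#[N+:4][O-:1]` and `COC(=O)[C:2](Cl)=[CH2:6]`, going to `CC[C:7]1=[N:4][O:1][CH2:6][C@:2]1(Cl)C(=O)OC`.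

What happens: C7-C2 forms, joining the ethyl-bearing carbon to the carbon with the chlorine and the ester, and O1-C6 forms, joining the oxygen to the methylene end. Two bonds form and no bond breaks. C7-N4 drops to a double bond. C2-C6 drops to a single bond. The formal charges on N4 and O1 are gone in the drawn product, where these two atoms stay joined by a single bond. In the transition state the reacting atoms form a ring of five atoms, and the ester's carbonyl group is s-trans to the reacting C2-C6 double bond.

The product ring has five atoms: one oxygen, one nitrogen, three carbons. Walking round it: C7, N4, O1, C6, C2, back to C7. The ethyl group stays on C7, now the carbon of the ring's carbon-nitrogen double bond. Chlorine and ester both stay on C2, whose four neighbours are now C7, C6, the chlorine and the ester carbon, and C2 is drawn with a defined configuration. C6 is a ring methylene between O1 and C2.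

As drawn, this reaction is a 1,3-dipolar cycloaddition of a nitrile oxide to an alkene; a card of that class is counted over 48 such reactions that we have computed ourselves, each with a path that joins its two ends; all of them are computed here along the path that bonds the substituted carbon of the alkene to the carbon end of the dipole, pair a nitrile oxide with a 1,1-disubstituted alkene, and vary in the group on the nitrile oxide's carbon and in the group on the acrylate carbon that bears the ester. A barrier counts from the separated molecules; all energies are electronic, at ωB97M-V/def2-TZVP//B3LYP-D3(BJ)/def2-SVP in the gas phase. On the card the middle eight tenths of the barriers run from 9.2 kcal/mol to 14.7 kcal/mol, around a median of 11.9 kcal/mol. With each member left out in turn, the median of the others misses its barrier by 1.8 kcal/mol on the mean and comes within two kcal/mol for 58% of them. Made without this reaction, the estimate is 11.9 kcal/mol. Computed for this reaction itself, the barrier is 10.7 kcal/mol. Against the card's middle eight tenths this barrier lies inside the span. The estimate came out 1.2 kcal/mol too high, a miss smaller than the card's mean error of 1.8 kcal/mol. At the saddle point, for C7-C2 the card's middle eight tenths run from 2.20 Å to 2.29 Å, the card's estimate is 2.24 Å, the calculated length 2.22 Å; for O1-C6 the card's middle eight tenths run from 2.11 Å to 2.25 Å, the card's estimate is 2.20 Å, the calculated length 2.09 Å. As judged by how far its bonds have changed, the saddle point is early.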